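I read the drawing: `s1c(nc(=O)[n:4]1[CH3:1])Nc1ccccc1.c1cccc2C([N:7]([O:5])C(=O)c21)=O>>c1(ccccc1)Nc1nc(=O)[n:4]([CH2:1])s1.C1([N:7](C(=O)c2ccccc21)[OH:5])=O`. C1 is a methyl carbon on ring nitrogen N4. H1 is one of its hydrogens. N4 is bonded to a ring sulfur and to a ring carbonyl carbon. The substrate's ring has five atoms and carries a phenylamino group on the carbon next to sulfur. On the other partner, O5 is the radical oxygen on N7. N7 is flanked by two carbonyl carbons. What has to change? C1-H1 breaks. H1-O5 forms. As drawn, the step is a hydrogen atom transfer to the phthalimide N-oxyl radical.

I set down the forecaster's reasoning before any number. The forecaster was given the drawings, the changing bonds, the method and the questions, and no number. The forecaster reasoned that the lone pair on N4 would be committed to the ring carbonyl and the ring. It reasoned that N4 would behave like an amide nitrogen. The forecaster expected C1-H1 to remain fairly strong, somewhat stronger than the oxygen-hydrogen bond in the hydroxy imide. It concluded that the step should be uphill. The forecaster reasoned that an uphill step would have a somewhat late transition state. H1 should sit slightly closer to O5 than to C1, and C1-H1 should be substantially stretched.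

Now the transition state. How far is H1 from each heavy atom? The calculation has lengths of 1.22 Å for H1-O5 and 1.33 Å for C1-H1 at the saddle. The guess of 1.20 Å for H1-O5 came out 0.02 Å too short. The guess of 1.32 Å for C1-H1 ended up 0.01 Å too short. I anchor those two bonds on either side with C1-H1 at 1.09 Å at the path's reactant end and H1-O5 measuring 0.98 Å at the product end. Next, the bonds beside the reacting atoms. I note C1-N4 at 1.45 Å at the reactant end, C1-N4 measuring 1.40 Å in the transition state, C1-N4 measuring 1.37 Å in the path's last minimum. I also note an N7-O5 separation of 1.25 Å at the path's start, N7-O5 measuring 1.33 Å at the transition state, N7-O5 measuring 1.37 Å in the path's last minimum.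

How high is the climb? The zero is the complex of both partners, with gas-phase free energy (low modes after Grimme, 1 atm and 298 K). The neural network potential OrbMol v2 produced the energies and geometries. The potential mimics ωB97M-V/def2-TZVPD. Electronic energies were corrected by a small network taught on like steps at the potential's target DFT level. I commit to the height now: the step has a barrier that comes to 22.6 kcal/mol. The blind guess of 17.0 kcal/mol for the barrier proved 5.6 kcal/mol too low. And the products? They come with a 14.1 kcal/mol reaction energy from one end of the path to the other, with the products together as one complex. The barrier counts from one arrangement and conformer of the partners, and a lower one is not ruled out. The thermal terms were taken from the uncorrected potential.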